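Notes to self on a forecast-versus-calculation check. The forecaster could see the two drawn structures, the list of bonds that change, and the method and medium. It saw no energy, no length and no bond order from the calculation.

The reaction is `[H]/N=[C:9](/N)[C:6](=O)/[C:7](N)=[N:8]/C>>[H]/N=[C:9](/N)[N:8](C)[C:7](N)=[C:6]=O`. Reading the drawing: in the reactant, C9 is the carbon that bears an amino group and an imino group, and it is bonded to the carbonyl carbon C6. C6 is bonded to C7, which carries an amino group and a double bond to N8, and N8 carries a methyl group. In the product, C9 sits on N8. So C9-N8 forms and C6-C9 breaks. C6-C7 rises to a double bond and C7-N8 drops to a single bond, which leaves C6 as the middle carbon of a carbon-carbon-oxygen cumulated unit. The four reacting atoms C9, C6, C7 and N8 make up a ring of four at the transition state.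

Now the forecaster's line of thought. The forecaster reasoned that the lone pair on N8 should let it attack C9. It thought that the two nitrogens on C9 could steady positive charge there as the old bond weakens. The forecaster argued that these two effects should keep the barrier from climbing further. It reasoned, on the other side, that a cramped four-centre migration leading to a costly product should still pay heavily, and its barrier guess came from weighing the two. For the geometry, the forecaster pictured a fairly symmetric four-centre arrangement. Both partial bonds were expected to be long, near the midpoint between bonded and nonbonded distances. The forecaster judged that near-equal partial bonds should make the transition state central.

On to the calculated geometry. For reference, the old bond starts as C6-C9 at 1.52 Å at the reactant end of the path, and the new bond ends as C9-N8 at 1.41 Å at the product end of the path. The saddle point shows C9-N8 at 1.60 Å and C6-C9 at 2.06 Å at the transition state. A convention before the bond orders: by bond order is meant the Wiberg bond order in the IAO basis, by charge the IAO charge, at B3LYP-D3(BJ)/def2-SVP. The calculation gives a C9-N8 bond order of 0.70 at the transition state and a C6-C9 bond order of 0.42. In terms of progress, C9-N8 has made 66% of its change in bond order, and C6-C9 has made 57% of its change in bond order. Averaged, the two forming and breaking bonds have made 62% of their change in bond order on average. The two bonds inside the backbone show a C6-C7 bond order of 0.88 and a C7-N8 bond order of 1.50. On the shape of the path, the path runs in two stages through a single transition state, with no minimum between them.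

Charges are worth a line too. On the migrating carbon the calculation gives a charge of 0.21 e on C9 at the reactant end of the path and a charge of 0.30 e on C9 at the transition state. The nitrogen carries a charge of -0.33 e on N8 at the reactant end of the path and a charge of -0.12 e on N8 at the transition state. For the carbonyl carbon the values are a charge of 0.32 e on C6 at the reactant end of the path and a charge of 0.09 e on C6 at the transition state.

Then the energies, with the convention stated once: unless something else is named, an energy here is an electronic energy at ωB97M-V/def2-TZVP on geometries from B3LYP-D3(BJ)/def2-SVP in the gas phase, and a barrier is counted from the minimum at the reactant end of the path. For the climb the calculation gives a barrier of 62.7 kcal/mol in electronic energy above the minimum at the reactant end of the path at ωB97M-V/def2-TZVP//B3LYP-D3(BJ)/def2-SVP in the gas phase. Across the whole step it gives a reaction energy of 24.7 kcal/mol in electronic energy between the minima at the two ends of the path at ωB97M-V/def2-TZVP//B3LYP-D3(BJ)/def2-SVP in the gas phase.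

Verdicts, item by item. On the new bond: the blind forecast of 2.00 Å for C9-N8 at the transition state came out 0.40 Å too long. On the old bond: the forecast of 2.05 Å for C6-C9 came out 0.01 Å too short, which counts as a hit. On the place of the saddle point: the blind forecast that the transition state would be central does not hold: the saddle point is late. On the barrier: the blind forecast of 40.0 kcal/mol for the barrier in electronic energy above the minimum at the reactant end of the path at ωB97M-V/def2-TZVP//B3LYP-D3(BJ)/def2-SVP in the gas phase came out 22.7 kcal/mol too low.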